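`CCC[C:10](=[C:9]=[O:2])[C:3](C)=[O:5].C[CH:6]=[O:1]`

An acetyl group and a propyl chain sit on C10 of the ketene, and a methyl group and a hydrogen sit on C6, the carbonyl carbon of acetaldehyde: `CCC[C:10](=[C:9]=[O:2])[C:3](C)=[O:5].C[CH:6]=[O:1]>>CCC[C:10]1=[C:3](C)[O:5][C@H:6](C)[O:1][C:9]1=[O:2]`. As drawn, from left to right, this step is a [4+2] cycloaddition of an alpha-oxoketene with a carbonyl compound to a 1,3-dioxin-4-one. In the ketene, C10 is doubly bonded to C9, and C9 is doubly bonded to O2. The acetyl carbon C3 carries a methyl group and a double bond to O5, and in acetaldehyde C6 has a double bond to O1. Two bonds form. O5-C6 forms between the acetyl oxygen and the aldehyde carbon, and C9-O1 forms between the ketene carbon and the aldehyde oxygen. O5-C3 drops to a single bond, C6-O1 drops to a single bond, and C10-C9 drops to a single bond. C3-C10 rises to a double bond. The product has a six-membered ring of C10, C3, O5, C6, O1 and C9. In that ring, C6 carries two oxygens, a hydrogen and a methyl group, and the drawing gives it one defined configuration. The level is B3LYP-D3(BJ)/def2-SVP throughout, and the kind of energy is electronic; the geometries are those optimised in the gas phase, and a solvent model enters by single-point energies on them; each barrier stands above the separated molecules. This step has a barrier of 3.5 kcal/mol in the gas phase and one of 5.1 kcal/mol in a conductor-like polarizable continuum model of toluene: a change of +1.6 kcal/mol. Looking at all 86 counted steps of this class, the shift of the barrier has +1.4 kcal/mol as its median and +0.6 kcal/mol to +1.8 kcal/mol as the span of eight in ten; this step is one of the counted; it lies within that span. Should a further step of the class come up, the barrier in the gas phase plus 1.4 kcal/mol serves as the estimate of the one in the conductor-like model of toluene; the margin that goes with the estimate is 0.8 kcal/mol, the span's greatest distance from the median; no error of a continuum model is in that margin, only the spread of the shift; more than half of the median shift is margin here (0.8 kcal/mol of 1.4 kcal/mol): the direction carries to a further step, the size much less so. For the step at hand, 3.5 kcal/mol plus 1.4 kcal/mol gives 4.9 kcal/mol; computed in the conductor-like model of toluene, the barrier is 5.1 kcal/mol; the two lie 0.2 kcal/mol apart, inside the margin; had nothing been added, 1.6 kcal/mol would lie between the two.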